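How high is the barrier when the ring of this molecule moves, and what shape does it pass through on the way? Take the drawing first: `FC(F)(F)c1cc(cc(c1)C(F)(F)F)CN([C:5](=O)[C@H:8]1[C@@H:6]([CH2:7][N:3]([C:4]([CH2:10]NC(=O)C)=O)[CH2:1][CH2:9]1)[c:2]1ccccc1)C`. What happens here is a piperidine ring moving out of its chair. The ring atoms run C1-C9-C8-C6-C7-N3, and N3 is bonded back to C1. On C8 hangs an amide through C5, whose nitrogen holds a methyl group and a benzyl group with trifluoromethyl groups on its aromatic ring. On C6, next door, sits a phenyl ring, attached through C2. N3 is itself an amide nitrogen: it is bonded to the carbonyl carbon C4, and C4 leads to the methylene C10, which holds an acetylated amino group. Both energies and geometries were obtained with the neural network potential OrbMol v2. The drawing fixes the bonds and the stereocentres at C8 and C6, and it leaves the shape open. How do the groups on C8 and C6 stand at the start? What forms lie at either end of the step? What happens at N3 along the way, and how does the amide at C4-N3 sit at the top? In the chair, C5 on C8 is equatorial and C2 on C6 is equatorial. A chair lies at the start and a twist-boat at the end. The sum of the three bond angles at N3 moves from about 355° through 360° in the transition state to about 360°. The twist about C4-N3 (zero when flat) measures about 0° in the transition structure. The zero is the starting form, with gas-phase electronic energy, save where noted. The step crosses a saddle point 7.4 kcal/mol above the start in electronic energy and carries a free energy barrier of 7.1 kcal/mol at 298 K (low modes after Grimme). The path started from a single initial conformer. The step ends 4.3 kcal/mol above its start in electronic energy. In free energy at 298 K, end minus start is 3.9 kcal/mol. The potential stands in for ωB97M-V/def2-TZVPD. The same saddle gives 3.1 kcal/mol in electronic energy for the reverse step. The other chair lies beyond this step and was not calculated.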